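`FC(F)(F)[C:5]([CH:9]=[CH2:8])=[CH2:1].C/[N:7]=[CH:4]/C1OCCO1`

What changes in this ring closure when the bromo group on the diene is replaced by a trifluoromethyl group?

Let us begin with what stays the same in both reactions. The partner of the diene is `C/N=C/C1OCCO1` each time, and the four-carbon chain of the diene, C1, C5, C9 and C8, is common to both. Here is the trifluoromethyl reaction as drawn: `FC(F)(F)[C:5]([CH:9]=[CH2:8])=[CH2:1].C/[N:7]=[CH:4]/C1OCCO1>>C[N:7]1[CH2:1][C:5](C(F)(F)F)=[CH:9][CH2:8][C@H:4]1C1OCCO1`. Read it atom by atom. Two bonds form, C8-C4 and C1-N7, and a six-membered ring closes through N7, C1, C5, C9, C8 and C4. C4-N7, C5-C1 and C8-C9 each drop to a single bond, and C9-C5 rises to a double bond. The bromo reaction is drawn in just the same way, with `C=CC(=C)Br` in place of `C=CC(=C)C(F)(F)F`.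

Now the one change. The varied group sits on C5. C5 forms neither new bond, but it is joined directly to C1, the carbon that takes the new bond to N7. C9 stands between C5 and C8, the other carbon that takes a new bond. Two questions are open. What happens to the barrier when the group is exchanged? And what does each transition state look like?

Take the barrier. Here the level is ωB97M-V/def2-TZVP//B3LYP-D3(BJ)/def2-SVP in the gas phase, energies are told in electronic energy and a barrier is measured from the separated molecules, save where something else is named. In the calculation, going from the bromo member to the trifluoromethyl member lowers the barrier in electronic energy above the separated molecules at ωB97M-V/def2-TZVP//B3LYP-D3(BJ)/def2-SVP in the gas phase by 3.4 kcal/mol, from 20.4 kcal/mol to 17.0 kcal/mol.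

Now the transition states. In both members the reacting atoms form a ring of six atoms there, and the shape is exo. For what comes next, by bond order is meant the Wiberg bond order in the IAO basis, at B3LYP-D3(BJ)/def2-SVP. Along the path, the transition state is early in both members. C1-N7 is the bond to ask about now, with C1 next to the varied group. Then comes C8-C4, at the other end of the diene. How far has each bond come in each member? Set side by side, the two members are about the same in the mean share of their change in bond order that the two forming bonds have made, the share of its change in bond order that C8-C4 has made and the share of its change in bond order that C1-N7 has made, all at the transition state.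

How evenly do the two forming bonds share the change? A synchronicity puts this into one number for each member. On this point, the synchronicity at the transition state of the bromo member, 0.86, is larger than that at the transition state of the trifluoromethyl member, 0.74.

Where does the step end? The products are `CN1CC(C(F)(F)F)=CC[C@H]1C1OCCO1` and `CN1CC(Br)=CC[C@H]1C1OCCO1`. For these two, the calculation finds that the reaction energy in electronic energy between the separate, relaxed molecules of the two sides at ωB97M-V/def2-TZVP//B3LYP-D3(BJ)/def2-SVP in the gas phase for the trifluoromethyl member, -39.1 kcal/mol, is lower than that for the bromo member, -37.2 kcal/mol.

Finally, set this beside the barriers you have already seen: the barrier in electronic energy above the separated molecules at B3LYP-D3(BJ)/def2-SVP in the gas phase for the bromo member, 12.1 kcal/mol, is higher than that for the trifluoromethyl member, 8.5 kcal/mol.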